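Start with what sits on the atoms that have to react. The three-nitrogen partner is `C/[N:1]=[N+:3](\C)[N-:6]c1ccccc1F`. N1, at one end of the chain, carries a methyl group. N3, in the middle, carries the second methyl group and the formal positive charge. N6, at the other end, carries the formal negative charge and a phenyl ring, with fluorine on the ring carbon next to the point of attachment. The other partner is `Cl[C:7]#[CH:4]`, a small alkyne: C7 carries chlorine and C4 carries hydrogen.

The product as drawn is `C[N:1]1[N:3](C)[N:6](c2ccccc2F)[CH:4]=[C:7]1Cl`. Two bonds form, N1-C7 and N6-C4, and they close a ring of five atoms: N1, N3, N6, C4 and C7. N1-N3 drops to a single bond. C7-C4 is drawn triple on the left and double on the right. The chlorine stays on C7, next to N1, and the hydrogen stays on C4, next to N6, the nitrogen with the fluorinated ring.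

The step drawn here, read from left to right, is a 1,3-dipolar cycloaddition of an azimine to an alkyne.

A barrier is worth quoting to a colleague only with its level attached. The saddle point and the minima on both sides were optimised at B3LYP-D3(BJ)/def2-SVP. The two other levels, ωB97M-V/def2-TZVP and ωB97X-D/6-311+G(d,p), are single points on those geometries. What does moving to each of them do to the barrier? How high is the barrier at each level? And what energy separates the two sides of the reaction?

The level is B3LYP-D3(BJ)/def2-SVP in the gas phase and the energies are given in electronic energy, unless something else is named; a barrier is counted from the separated molecules. Take the shifts in turn, beginning with the first of the single-point levels. Set against B3LYP-D3(BJ)/def2-SVP, ωB97M-V/def2-TZVP//B3LYP-D3(BJ)/def2-SVP raises the barrier, counted from the separated molecules, by 5.9 kcal/mol, both in electronic energy in the gas phase. Now the other one, with its own basis set. Set against B3LYP-D3(BJ)/def2-SVP, ωB97X-D/6-311+G(d,p)//B3LYP-D3(BJ)/def2-SVP raises the barrier, counted from the separated molecules, by 6.1 kcal/mol, both in electronic energy in the gas phase.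

Those are differences, and a synthetic chemist planning a reaction wants the barrier itself. The barrier in electronic energy above the separated molecules in the gas phase, always with the saddle point and the minima on both sides as optimised at B3LYP-D3(BJ)/def2-SVP, comes to 15.4 kcal/mol at B3LYP-D3(BJ)/def2-SVP, 21.3 kcal/mol at ωB97M-V/def2-TZVP and 21.4 kcal/mol at ωB97X-D/6-311+G(d,p).

The far end of the step is the ring product, and the same three levels apply to it. The geometry's own level gives a -63.5 kcal/mol reaction energy in electronic energy between the separate, relaxed molecules of the two sides at B3LYP-D3(BJ)/def2-SVP in the gas phase. Next comes a -62.4 kcal/mol reaction energy in electronic energy between the separate, relaxed molecules of the two sides at ωB97M-V/def2-TZVP//B3LYP-D3(BJ)/def2-SVP in the gas phase. The remaining level gives a -63.5 kcal/mol reaction energy in electronic energy between the separate, relaxed molecules of the two sides at ωB97X-D/6-311+G(d,p)//B3LYP-D3(BJ)/def2-SVP in the gas phase.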